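`C=CC[N:7]=[N+:5]=[N-:2].FC[C:9]#[CH:8]>>C=CC[n:7]1[n:5][n:2][cH:8][c:9]1CF`

`C=C[N:7]=[N+:5]=[N-:2].FC[C:9]#[CH:8]>>C=C[n:7]1[n:5][n:2][cH:8][c:9]1CF`

Read from left to right, both reactions drawn here are of one class: each is a 1,3-dipolar cycloaddition of an azide to an alkyne.

What stays the same in the allyl member and the vinyl member is the alkyne and the azide chain that meets it. The alkyne is a small terminal one: the triple bond runs between C8, which carries the hydrogen, and C9, which carries a fluoromethyl group. The azide is a row of three nitrogens, N7, N5 and N2, drawn with a positive charge on N5 and a negative charge on N2. In both reactions two bonds form, N7-C9 and N2-C8. Nothing is drawn as breaking: the three nitrogens stay linked in a row, C8 stays attached to C9, and all five atoms close into one ring. The one group that changes sits on N7, an atom that takes on a new bond. In the allyl member it is an allyl group: a methylene on N7, with the carbon-carbon double bond one atom further out. In the vinyl member it is a vinyl group, with its carbon-carbon double bond attached straight to N7. That double bond is carried through as drawn in each case. Each product is a triazole, with N7 bearing the allyl or vinyl group, the neighbouring C9 bearing the fluoromethyl group, and C8 keeping its hydrogen.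

The kind of energy and the medium stay the same throughout: electronic energy, in the gas phase; no structure is optimised anew for either level: the geometries are those of B3LYP-D3(BJ)/def2-SVP; the zero of both barriers is the separated molecules; which barrier is the lower is said only for gaps over 1.0 kcal/mol. For the allyl member the barrier at M06-2X/def2-TZVP is 19.2 kcal/mol, for the vinyl member it is 21.3 kcal/mol, a gap of 2.1 kcal/mol with the allyl member as the lower. The allyl member's barrier stands at 17.2 kcal/mol and the vinyl member's at 19.0 kcal/mol at ωB97M-V/def2-TZVP: the allyl member has the lower one, by 1.8 kcal/mol. Going from M06-2X/def2-TZVP to ωB97M-V/def2-TZVP, the barrier of the allyl member moves by -2.0 kcal/mol, that of the vinyl member by -2.3 kcal/mol; with its sign, as the vinyl member's barrier less the allyl member's, the gap reads +2.1 kcal/mol and then +1.8 kcal/mol: a move of 0.3 kcal/mol. Across 420 counted pairs of 327 reactions in this class, the median size of a barrier's move is 2.6 kcal/mol, that of a gap's move 0.1 kcal/mol; 0.3 kcal/mol or less holds for eight of ten gaps; 229 of the pairs have a gap that is called at M06-2X/def2-TZVP: at ωB97M-V/def2-TZVP the order is kept in 217 of these, turned round in none and too close to call in 12; this pair is among those counted. If a further pair of this class is in question, the gap at M06-2X/def2-TZVP carries over to ωB97M-V/def2-TZVP as it is, within 0.3 kcal/mol in eight cases of ten; the barriers themselves move at least twice as far: 2.6 kcal/mol in the median against 0.1 kcal/mol; none of these numbers says how accurate either level is. The gap of this pair moves by 0.3 kcal/mol, which lies within the 0.3 kcal/mol of eight in ten; the order of the two holds, with the allyl member the lower at M06-2X/def2-TZVP as at ωB97M-V/def2-TZVP.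

How often such an estimate holds was counted on some computed cases of the class; for further cases it may hold less often.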